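`FC(F)(F)[C:1](=[CH2:9])[CH2:2][O:8][C:7]#[N:5]>>FC(F)(F)[C:1]([CH2:9][N:5]=[C:7]=[O:8])=[CH2:2]`

`COC(=O)O[C:1](=[CH2:9])[CH2:2][O:8][C:7]#[N:5]>>COC(=O)O[C:1]([CH2:9][N:5]=[C:7]=[O:8])=[CH2:2]`

The pair shown is made of two reactions of a single class: from left to right as drawn, a [3,3]-sigmatropic rearrangement of an allylic cyanate or thiocyanate to an isocyanate or isothiocyanate each time.

The single change: C1 carries a trifluoromethyl group in the trifluoromethyl member and a methoxycarbonyloxy group, attached through an oxygen atom, in the methoxycarbonyloxy member. The rest of this note goes for both members alike, so I write it once. Left-hand side: an allylic cyanate, with the cyanate unit bound to C2 through O8 and C9 as the terminal methylene. Right-hand side: an allylic isocyanate, with the isocyanate unit bound to C9 through N5 and C2 as the terminal methylene. Now the bonds. N5-C9 forms and O8-C2 breaks. C2-C1 rises to a double bond and C1-C9 drops to a single bond. Within the cyanate unit, C7-O8 rises to a double bond and N5-C7 drops to a double bond. Where the changed group sits: on each side it stands directly on C1, an atom whose bonds to C2 and C9 both change. It stands next to C2 and C9, the two carbons at the ends of the allyl chain, and further off from O8, C7 and N5.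

Both reaction energies are defined alike: the difference between the reactant and the product, each at its lowest located minimum, with the left-hand side subtracted; the reaction energies compared are electronic ones, for the gas phase; reactants and products keep the structures optimised at B3LYP-D3(BJ)/def2-SVP, at whichever level their energy is computed; lower means further towards the negative; at 1.0 kcal/mol or less apart, two reaction energies are too close to call.

Taken at B3LYP/def2-SVP, the reaction energy is -33.0 kcal/mol in the trifluoromethyl member's case and -31.5 kcal/mol in the methoxycarbonyloxy member's; the trifluoromethyl member's reaction energy is the lower of the two, by 1.5 kcal/mol.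

The trifluoromethyl member's reaction energy at B3LYP-D3(BJ)/def2-SVP amounts to -32.5 kcal/mol, the methoxycarbonyloxy member's to -31.5 kcal/mol: a difference of 1.0 kcal/mol, too close to call.

On paper, the methoxycarbonyloxy member's reaction forwards and the trifluoromethyl member's backwards add up to an exchange, whose energy is the methoxycarbonyloxy member's reaction energy less the trifluoromethyl member's.

On going from B3LYP/def2-SVP to B3LYP-D3(BJ)/def2-SVP the reaction energy of the trifluoromethyl member shifts by +0.5 kcal/mol, the one of the methoxycarbonyloxy member by 0.0 kcal/mol; that takes the difference from +1.5 kcal/mol to +1.0 kcal/mol: a change of 0.5 kcal/mol.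

For 206 pairs from 148 reactions of the class, the median shift of a reaction energy is 1.0 kcal/mol in size, the median change of a difference 0.7 kcal/mol; eight in ten differences change by 1.4 kcal/mol or less; for the 144 pairs that can be ranked at B3LYP/def2-SVP, the ranking at B3LYP-D3(BJ)/def2-SVP is the same in 125, reversed in none and too close to call in 19; that count includes this pair.

Given a further pair from this class, the difference at B3LYP-D3(BJ)/def2-SVP can be put equal to the one at B3LYP/def2-SVP, a rule that is off by 1.4 kcal/mol or less eight times out of ten; in 125 of the 144 ranked pairs the lower member stays the same; the 0.7 kcal/mol of a difference compares with 1.0 kcal/mol for a reaction energy on its own: larger, though not double; agreement between the two settings is counted; the accuracy of either level is a separate matter.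

Held against that rule, this pair's difference changes by 0.5 kcal/mol, within the rule's 1.4 kcal/mol; and a ranking is possible at B3LYP/def2-SVP (the trifluoromethyl member lower) but not at B3LYP-D3(BJ)/def2-SVP.

How often such an estimate holds was counted on some computed cases of the class; for further cases it may hold less often.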